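A: Take the bonds that have to change in `c1ccc(C[C@@H:6]2[CH:5]=[CH:2][O:3]2)cc1>>c1ccc(C/[CH:6]=[CH:5]/[CH:2]=[O:3])cc1`. O3-C6 breaks, O3-C2 rises to a double bond, C5-C6 rises to a double bond, and C2-C5 drops to a single bond.

B: Does a bond form between atoms that start apart?

A: No. Every pair on that list is joined in the reactant, and O3-C6 is the one bond that breaks.

B: What does the left side look like?

A: A four-membered ring of one oxygen and three carbons, with a benzyl group on one ring carbon. The benzyl group stands on C6, which also holds one hydrogen and is bonded to O3. C2 and C5 share the ring double bond.

B: And the right side?

A: An open chain. O3 is the oxygen of an aldehyde at C2, and the benzyl group still stands on C6, at the far end of the chain.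

A: The step drawn here, read from left to right, is a four-electron ring opening of a 2H-oxete.

B: Which bond do we watch along the path?

A: O3-C6, the bond that breaks. What follows is electronic energy at B3LYP-D3(BJ)/def2-SVP in the gas phase wherever nothing else is named, with each barrier counted from the minimum at the reactant end of the path. The charges are IAO charges and the bond orders are of Wiberg's kind, in the IAO basis. Now take the atoms O3 and C6 on the climb. At 5% of the stretch of the path in which the bonds change the electronic energy at B3LYP-D3(BJ)/def2-SVP in the gas phase is 9.8 kcal/mol above the minimum at the reactant end of the path, with O3-C6 at 1.64 Å (bond order 0.84).

B: What does O3-C6 look like further along?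

A: At 48% of that stretch the energy is 22.4 kcal/mol, with O3-C6 at 1.95 Å (bond order 0.58). The point at 48% of that stretch is not the path's end: its energy stands 50.0 kcal/mol above the minimum at the product end of the path. The step has a reaction energy in electronic energy between the minima at the two ends of the path at B3LYP-D3(BJ)/def2-SVP in the gas phase that comes to -27.6 kcal/mol.

B: Where does the transition state lie?

A: The transition state lies at 55% of the stretch of the path in which the bonds change.

B: And how far has O3-C6 come around there?

A: O3-C6 is half changed at 56% of that stretch. Judged by how far the bond changes have come, the transition state is central.

B: How high is the barrier?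

A: The ring opening carries a 22.8 kcal/mol barrier in electronic energy above the minimum at the reactant end of the path at B3LYP-D3(BJ)/def2-SVP in the gas phase. Beside it stands a 25.8 kcal/mol barrier in electronic energy above the minimum at the reactant end of the path at ωB97M-V/def2-TZVP//B3LYP-D3(BJ)/def2-SVP in the gas phase.

B: In how many stages do the bonds change?

A: Along the path the bonds change in one stage.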